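Notes to self on this rearrangement, starting from `[H]/N=[CH:9]/[O:1]/[CH:7]=[NH+:3]\[C-:6](C)C`. Reading the chain as drawn: C6 is a carbon with a formal negative charge, it bears two methyl groups and is bonded to N3. N3 has one hydrogen and a formal positive charge, and it is drawn with a double bond to C7. C7 has one hydrogen and is singly bonded to O1. O1 bridges C7 and C9. C9 is the carbon of an imine group whose nitrogen has one hydrogen.

The product is `[H]/N=[CH:9]/[C:6](C)(C)[NH:3][CH:7]=[O:1]`. Comparing the two drawings atom by atom: C6-C9 forms, C9-O1 breaks. The imine carbon therefore leaves the oxygen and ends up on the dimethyl-substituted carbon. C7-O1 rises to a double bond, N3-C7 drops to a single bond, and N3 ends as a neutral nitrogen between C6 and C7. The formal charges of the starting structure are gone in the product. The whole thing in one line is `[H]/N=[CH:9]/[O:1]/[CH:7]=[NH+:3]\[C-:6](C)C>>[H]/N=[CH:9]/[C:6](C)(C)[NH:3][CH:7]=[O:1]`.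

The saddle point and the minima on both sides of it were optimised at B3LYP-D3(BJ)/def2-SVP in the gas phase. All other levels are single points on those structures.

What I want to have at hand later comes down to two questions. How high is the barrier for moving C9 from O1 to C6? How far does that number differ when the energy is evaluated again at each of the other three levels?

Convention for everything below: energies are given in electronic energy at B3LYP-D3(BJ)/def2-SVP in the gas phase, unless something else is named, and a barrier is counted from the minimum at the reactant end of the path.

Shifts before absolute values, taking the levels one after another. Start with the partner of the geometry's own level: set against B3LYP-D3(BJ)/def2-SVP, B3LYP/def2-SVP//B3LYP-D3(BJ)/def2-SVP raises the barrier, counted from the minimum at the reactant end of the path, by 2.2 kcal/mol, both in electronic energy in the gas phase. Next level in the row: set against B3LYP-D3(BJ)/def2-SVP, M06-2X/def2-TZVP//B3LYP-D3(BJ)/def2-SVP moves the barrier, counted from the minimum at the reactant end of the path, by 0.2 kcal/mol, which counts as about the same, both in electronic energy in the gas phase. For the remaining level, set against B3LYP-D3(BJ)/def2-SVP, ωB97M-V/def2-TZVP//B3LYP-D3(BJ)/def2-SVP moves the barrier, counted from the minimum at the reactant end of the path, by 0.7 kcal/mol, which counts as about the same, both in electronic energy in the gas phase.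

Now the barriers themselves, same order of levels. At the geometry's own level the calculation gives a barrier of 18.5 kcal/mol in electronic energy above the minimum at the reactant end of the path at B3LYP-D3(BJ)/def2-SVP in the gas phase. The single point that comes next yields a barrier of 20.7 kcal/mol in electronic energy above the minimum at the reactant end of the path at B3LYP/def2-SVP//B3LYP-D3(BJ)/def2-SVP in the gas phase. Then comes a barrier of 18.3 kcal/mol in electronic energy above the minimum at the reactant end of the path at M06-2X/def2-TZVP//B3LYP-D3(BJ)/def2-SVP in the gas phase. The row of barriers closes with a barrier of 17.8 kcal/mol in electronic energy above the minimum at the reactant end of the path at ωB97M-V/def2-TZVP//B3LYP-D3(BJ)/def2-SVP in the gas phase.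

What do the two minima at the ends of the path differ by? Same order again. The computed value to begin with is a -56.3 kcal/mol reaction energy in electronic energy between the minima at the two ends of the path at B3LYP-D3(BJ)/def2-SVP in the gas phase. The second entry is a -54.0 kcal/mol reaction energy in electronic energy between the minima at the two ends of the path at B3LYP/def2-SVP//B3LYP-D3(BJ)/def2-SVP in the gas phase. The third is a -60.2 kcal/mol reaction energy in electronic energy between the minima at the two ends of the path at M06-2X/def2-TZVP//B3LYP-D3(BJ)/def2-SVP in the gas phase. The fourth is a -63.3 kcal/mol reaction energy in electronic energy between the minima at the two ends of the path at ωB97M-V/def2-TZVP//B3LYP-D3(BJ)/def2-SVP in the gas phase.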